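`[CH2:7]=[N+:5]=[N-:8].CC[C:9]#[C:4]C(=O)OC`

Two bonds have to be made here, C7-C4 and N8-C9, and nothing is drawn as broken. The partners are `[CH2:7]=[N+:5]=[N-:8]`, a three-atom chain C7, N5, N8 with a formal plus on N5 and a formal minus on N8, and `CC[C:9]#[C:4]C(=O)OC`, an alkyne in which C4 carries the methyl ester group and C9 carries the ethyl group. The product is `CC[C:9]1=[C:4](C(=O)OC)[CH2:7][N:5]=[N:8]1`. In it C7 is still a methylene carbon, now tied to C4, and N8 is tied to C9. The triple bond C4-C9 drops to a double bond inside the new ring, and C7-N5 drops to a single bond. The product ring as drawn has five members: C9, C4, C7, N5 and N8.

For somebody who wants to run this cycloaddition, a few things are open. How many stages does the path have? Where on it does the transition state lie? How long are the two new bonds at that place, and how much bonding do they already carry? How high is the barrier?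

Two conventions are needed for what comes next. For the bonding, by bond order is meant the Wiberg bond order in the IAO basis. For the energies, unless something else is named, an energy here is an electronic energy at B3LYP-D3(BJ)/def2-SVP in the gas phase, and a barrier is counted from the complex of the two partners.

On the number of stages, the path runs in one stage.

Now walk along it from the reactant end. The thing to look at near the start of the stretch is the pair of gaps between the chain ends and the alkyne carbons. 2% into the stretch of the path in which the bonds change, the electronic energy at B3LYP-D3(BJ)/def2-SVP in the gas phase stands at 11.5 kcal/mol above the complex of the two partners; C7-C4 is 2.66 Å long (bond order 0.06), N8-C9 is 2.70 Å long (0.05).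

The next thing to look for is the top of the hill, again with an eye on the same two contacts. The reacting atoms C7, N5, N8, C9 and C4 form a ring of five atoms at the saddle point. In the calculation, the transition state lies at 30% of the stretch of the path in which the bonds change. 30% into the stretch of the path in which the bonds change, the electronic energy at B3LYP-D3(BJ)/def2-SVP in the gas phase stands at 16.4 kcal/mol above the complex of the two partners; C7-C4 is 2.26 Å long (bond order 0.28), N8-C9 is 2.44 Å long (0.21). As a verdict on that position, judged by how far the bond changes have come, the transition state is early.

What remains is the height of the hill as a single figure. The path's own level gives a barrier of 16.4 kcal/mol in electronic energy above the complex of the two partners at B3LYP-D3(BJ)/def2-SVP in the gas phase. A second energy evaluation on the same geometries yields a barrier of 17.6 kcal/mol in electronic energy above the complex of the two partners at ωB97M-V/def2-TZVP//B3LYP-D3(BJ)/def2-SVP in the gas phase.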